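How high is the barrier of this step, and which number should I quote as "the barrier"?

Start with the drawing: `CS[c:4]1o[cH:5][cH:7][cH:6]1.FC[CH:1]=[O:3]>>CS[C@@:4]12O[C@@H:5]([CH:7]=[CH:6]1)[C@@H:1](CF)[O:3]2`. In the five-membered ring, C4 carries the methylthio group and is bonded to the ring oxygen. C5 is the other carbon on that oxygen and bears a hydrogen. In the second molecule, C1 is the aldehyde carbon, double-bonded to O3 and carrying the fluoromethyl group. Two bonds form, C5-C1 and C4-O3, while C1-O3 drops to a single bond and C7-C6 rises to a double bond. At the endo transition state, the reacting atoms form a ring of six atoms.

The step drawn here, read from left to right, is a hetero-Diels-Alder reaction of a diene with a heterodienophile.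

The forecaster reasoned that the methylthio group would donate into the ring and that the fluoromethyl group would make C1 more electrophilic. It expected this match to lower the barrier. The forecaster reasoned that a carbonyl partner would be intrinsically poor and that the ring would pay for its lost stabilization. The forecaster expected the step to run mildly downhill because a strong carbonyl pi bond would be traded for an ordinary carbon-oxygen single bond.

Now we can turn to the calculation. What follows is electronic energy at ωB97M-V/def2-TZVP on geometries from B3LYP-D3(BJ)/def2-SVP in the gas phase, with each barrier counted from the separated molecules, wherever nothing else is named. For this saddle point we have a barrier that comes to 16.7 kcal/mol in electronic energy above the separated molecules at ωB97M-V/def2-TZVP//B3LYP-D3(BJ)/def2-SVP in the gas phase. The blind forecast of 26.0 kcal/mol for the barrier in electronic energy above the separated molecules at ωB97M-V/def2-TZVP//B3LYP-D3(BJ)/def2-SVP in the gas phase proved 9.3 kcal/mol too high.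

That is the bare electronic number, so let us go through the other kinds of energy. Zero-point energy is the vibrational energy that a molecule keeps even at absolute zero. Including it brings us to a barrier that comes to 19.2 kcal/mol in electronic energy with zero-point energy above the separated molecules at ωB97M-V/def2-TZVP//B3LYP-D3(BJ)/def2-SVP in the gas phase. Enthalpy is the next kind, with a barrier that comes to 18.0 kcal/mol in enthalpy above the separated molecules at ωB97M-V/def2-TZVP//B3LYP-D3(BJ)/def2-SVP in the gas phase. Free energy follows, and here we find a barrier that comes to 33.5 kcal/mol in free energy (harmonic, 1 atm) above the separated molecules at ωB97M-V/def2-TZVP//B3LYP-D3(BJ)/def2-SVP in the gas phase. The low modes can be treated differently, which gives a barrier that comes to 33.3 kcal/mol in free energy (low modes after Grimme, 1 atm) above the separated molecules at ωB97M-V/def2-TZVP//B3LYP-D3(BJ)/def2-SVP in the gas phase. The standard state is the last choice, and it leaves us with a barrier that comes to 31.6 kcal/mol in free energy (harmonic, 1 M) above the separated molecules at ωB97M-V/def2-TZVP//B3LYP-D3(BJ)/def2-SVP in the gas phase. Its counterpart for the low modes is a barrier that comes to 31.4 kcal/mol in free energy (low modes after Grimme, 1 M) above the separated molecules at ωB97M-V/def2-TZVP//B3LYP-D3(BJ)/def2-SVP in the gas phase.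

All of these start from the separated molecules. There is a second place to start the count. From there the calculation has a barrier that comes to 21.6 kcal/mol in electronic energy above the complex of the two partners at ωB97M-V/def2-TZVP//B3LYP-D3(BJ)/def2-SVP in the gas phase. The same saddle point also shows a barrier that comes to 27.8 kcal/mol in free energy (harmonic, 1 M) above the complex of the two partners at ωB97M-V/def2-TZVP//B3LYP-D3(BJ)/def2-SVP in the gas phase.

How far apart do the two zeros lie? Counted from the complex of the two partners the barrier in electronic energy at B3LYP-D3(BJ)/def2-SVP in the gas phase is 8.0 kcal/mol higher than counted from the separated molecules. Keep basis-set superposition in mind: with a double-zeta basis, partners that sit close use each other's basis functions, so the complex and the saddle point both come out a few kcal/mol too low relative to the separated molecules.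

Where does the step lead? The path ends with a reaction energy of 3.3 kcal/mol in electronic energy between the minima at the two ends of the path at ωB97M-V/def2-TZVP//B3LYP-D3(BJ)/def2-SVP in the gas phase. The geometry method has a reaction energy of 10.0 kcal/mol in electronic energy between the minima at the two ends of the path at B3LYP-D3(BJ)/def2-SVP in the gas phase. The relaxed molecules show a reaction energy of -1.6 kcal/mol in electronic energy between the separate, relaxed molecules of the two sides at ωB97M-V/def2-TZVP//B3LYP-D3(BJ)/def2-SVP in the gas phase. The blind forecast of -9.0 kcal/mol for the reaction energy in electronic energy between the separate, relaxed molecules of the two sides at ωB97M-V/def2-TZVP//B3LYP-D3(BJ)/def2-SVP in the gas phase proved 7.4 kcal/mol too low.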